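For the step `COC(=O)C[N-:8]/[N+:1](C)=[N:2]/C.Cl[C:6]#[CH:7]>>COC(=O)C[N:8]1[N:1](C)[N:2](C)[CH:7]=[C:6]1Cl`, which bonds change between which atoms, how far is its barrier corrected, and what margin applies to a further reaction of the class?

The ring of reacting atoms at the saddle point has five members, in the sequence N8, N1, N2, C7, C6. The step drawn here, read from left to right, is a 1,3-dipolar cycloaddition of an azimine to an alkyne.

The azimine is `C/[N:2]=[N+:1](\C)[N-:8]CC(=O)OC`, a chain of three nitrogen atoms. Its central atom, N1, bears a methyl group and a formal positive charge. N8, at one end of the chain, bears a formal negative charge and a methylene group, and that methylene group carries a methyl ester group. N2, at the other end, bears a methyl group and is drawn with a double bond to N1, while N1-N8 is drawn as a single bond. The alkyne is `[CH:7]#[C:6]Cl`: C6 bears the chlorine atom, C7 bears the hydrogen atom, and a triple bond joins the two carbons. Neither reactant holds a ring.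

Two bonds form, each from one end of the nitrogen chain to one carbon of the alkyne. N2-C7 forms, which joins the methyl-bearing end of the chain to the hydrogen-bearing carbon. N8-C6 forms, which joins the end with the ester side chain to the chlorine-bearing carbon. In the same step N2-N1 drops to a single bond and C7-C6 drops to a double bond. N1-N8 is drawn as a single bond on both sides of the arrow. The two methyl groups on N1 and N2, the side chain on N8, the chlorine atom and the hydrogen atom remain on the atoms that bear them in the reactants.

The product `COC(=O)C[N:8]1[C:6](Cl)=[CH:7][N:2](C)[N:1]1C` holds a new ring, closed by the two new bonds. N8, N1 and N2 are neutral as drawn, each with three single bonds, and C6 and C7 share the one double bond of the ring.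

Both barriers count from the separated molecules, at B3LYP-D3(BJ)/def2-SVP, with geometries and harmonic frequencies of that level, as ideal gases at 298.15 K and 1 atm each; in this class two molecules meet at the saddle point. From electronic to Gibbs free energy a barrier adds three changes: zero-point energy, thermal enthalpy, and entropy times minus the temperature. 19.8 kcal/mol in electronic energy, 32.1 kcal/mol in free energy: a correction of +12.3 kcal/mol. By itself the entropy term is +12.4 kcal/mol: two molecules that moved freely are one unit at the saddle point, and that motion is now vibration. Four in five of 338 counted reactions of the class show a correction from +12.1 kcal/mol to +14.7 kcal/mol, median +13.7 kcal/mol; here it lies inside that range. Among these reactions a correction of +13.7 kcal/mol brought the electronic barrier to the one in free energy, within a margin of 1.6 kcal/mol, in at least four cases in five. This reaction's own sum, 33.5 kcal/mol, misses the computed 32.1 kcal/mol by 1.4 kcal/mol: inside the margin.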